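Every bond stays in place on both sides of this step, in the molecule `O=C1c2ccccc2C(N1c1cc[c:7]([c:8](c1)OC)[NH:1][C:6](=[O:4])[c:3]1c(cc[o:2]1)C)=O`. The furan ring with its methyl group, the benzene ring with its methoxy group at C8, and the phthalimide, joined through its own nitrogen at the ring carbon opposite C7, all keep their connections throughout. The step is a rotation about the carbon-nitrogen bond in an N-aryl amide. On the carbon end of that bond, C6 carries O4 and the furan carbon C3; O2 sits in the ring beside C3, and the methyl group sits on the ring carbon at the other side of C3. On the nitrogen end, N1 carries H1 and the aryl carbon C7, with the methoxy-bearing C8 bonded to C7. The methoxy group and the phthalimide sit on the benzene ring and travel with it. Energies and geometries are those of the neural network potential OrbMol v2.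

The drawing leaves several things open. Which atom holds the side of O4 at each end of the step? What length does C6-N1 take at the top, and what shape does N1 take there? How far does H1 travel from O2? And what does the climb cost?

Take the carbonyl first. The side of O4 is held by C7 in the starting form and by H1 in the final form. At the top of the barrier the dihedral angle O4-C6-N1-H1 comes to 69°; it is about 180° in the starting form and about 15° in the final form. The torsion O4-C6-N1-C7 is about 0° in the starting form, -63° at the top of the barrier and about -160° in the final form. At the top of the barrier C7 and H1 straddle the carbonyl plane and lean toward O4.

Now the bonds on C6. At the top of the barrier C6-N1 measures 1.44 Å; it is 1.36 Å in the starting form and 1.37 Å in the final form. At the top of the barrier C6-C3 comes to 1.45 Å; it is 1.48 Å in the starting form and 1.48 Å in the final form.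

Then the nitrogen and the aryl group on it. In the starting form the angle sum at N1 is 360°, at the top of the barrier about 340°, in the final form 360°. The twist about C7-N1 (zero when flat) moves from about 0° through about 30° at the top of the barrier to about 25°.

Then the furan oxygen. H1···O2 goes from 2.2 Å through 3.3 Å at the top of the barrier to 3.8 Å.

Last come the energies. Counting starts at the starting form, with gas-phase electronic energy, save where noted. Turning C6 against N1 takes a barrier of 17.1 kcal/mol in electronic energy. The path began from one starting conformer. The end lies 6.4 kcal/mol above the start in electronic energy. The path also holds a return barrier of 10.7 kcal/mol in electronic energy. The potential imitates ωB97M-V/def2-TZVPD. With thermal terms added, the step carries 16.8 kcal/mol as the free energy of activation at 298 K (low modes after Grimme). The free energy of the step at 298 K comes to 6.5 kcal/mol. Just one of the two ways over the top was calculated.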